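In `CO[C@@:6]1(C[Si](C)(C)C)[CH:4]=[CH:2][C:3]1=O>>CO/[C:6](C[Si](C)(C)C)=[CH:4]\[CH:2]=[C:3]=O` no bond has to be made between atoms that are unbonded in the reactant, and one bond has to be broken, C3-C6, while C3-C2, C4-C6 and C2-C4 change their order. As drawn, from left to right, this step is an electrocyclic ring opening of a cyclobutenone to a vinylketene.

The reactant, `CO[C@@:6]1(C[Si](C)(C)C)[CH:4]=[CH:2][C:3]1=O`, is built on a four-membered ring of carbon atoms. Going round it, the ring atoms are C3, C2, C4 and C6. C3 is the carbonyl carbon: it bears the doubly bonded oxygen and has C2 and C6 as its two ring neighbours. C2 and C4 are joined by the ring double bond, and each of them bears one hydrogen. C6 is the saturated ring carbon and carries no hydrogen. It is a stereocentre with four different neighbours: C3, C4, the oxygen of a methoxy group and the methylene carbon of a trimethylsilylmethyl group. The silicon atom stands one carbon away from C6, and no bond of either substituent is among those that change.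

The break of C3-C6 opens the ring between the carbonyl carbon and the substituted carbon. C4-C6 rises to a double bond, C2-C4 drops to a single bond, and C3-C2 rises to a double bond. The product, `CO/[C:6](C[Si](C)(C)C)=[CH:4]\[CH:2]=[C:3]=O`, is an open chain. Its C3 now bears two double bonds, one to oxygen and one to C2. Its C6 is an alkene carbon that bears the methoxy group and the trimethylsilylmethyl group, and it is no longer a stereocentre. As drawn, the methoxy group stands cis to C2 across C4-C6.

B3LYP-D3(BJ)/def2-SVP, gas phase, for energies, geometries and harmonic frequencies alike; in this class one molecule passes through the saddle point, and both barriers count from the reactant at its lowest located minimum. Added here is the change in zero-point energy, the energy that a molecule's vibrations keep even at absolute zero. In electronic energy 29.7 kcal/mol, with zero-point energy 27.9 kcal/mol: this reaction's correction comes to -1.8 kcal/mol. In the 606 reactions counted for this class the median correction is -1.7 kcal/mol, four in five from -1.9 kcal/mol to -1.5 kcal/mol. For a further reaction of the class: its electronic barrier less 1.7 kcal/mol, margin 0.2 kcal/mol: enough in at least four of five counted reactions. What the median correction gives here, 28.0 kcal/mol, misses the computed 27.9 kcal/mol by 0.1 kcal/mol: inside the margin.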